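Start with the drawing, and ask what sits on the atoms that will react: `[CH:4]#[N+:8][O-:5].CCOC(=O)[C:3]#[CH:7]>>CCOC(=O)[c:3]1[cH:4][n:8][o:5][cH:7]1`. In `[CH:4]#[N+:8][O-:5]`, C4 carries one hydrogen and a triple bond to N8. N8 bears the positive charge and is joined to O5, which bears the negative charge. In `[CH:7]#[C:3]C(=O)OCC`, the ester group sits on C3, and C3 is triply bonded to C7, which carries one hydrogen. What has to happen? C4-C3 forms and O5-C7 forms. The product is a ring of five atoms, and the ester group stays on C3, between C4 and C7.

As drawn, from left to right, this step is a 1,3-dipolar cycloaddition of a nitrile oxide to an alkyne.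

What would you anticipate from these structures alone? The forecaster reasoned that the ester group would draw electron density out of the alkyne and should pull the barrier down a little. It reasoned that joining C4 to the ester-bearing C3 would be the disfavoured direction and should push the barrier up a little. The forecaster reasoned that two pi bonds would be traded for two sigma bonds and that the new ring would add stabilisation on top, so the step should be strongly exothermic.

For what follows, unless the sentence names something else, read every energy as electronic energy at ωB97M-V/def2-TZVP on geometries from B3LYP-D3(BJ)/def2-SVP in the gas phase and every barrier as measured from the separated molecules. How high is the climb, then? The calculation gives a 13.5 kcal/mol barrier in electronic energy above the separated molecules at ωB97M-V/def2-TZVP//B3LYP-D3(BJ)/def2-SVP in the gas phase. The blind forecast of 14.0 kcal/mol for the barrier in electronic energy above the separated molecules at ωB97M-V/def2-TZVP//B3LYP-D3(BJ)/def2-SVP in the gas phase was 0.5 kcal/mol too high, which counts as a hit.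

That number is bare electronic energy, so what happens as you add terms? Add zero-point energy and you reach a 14.6 kcal/mol barrier in electronic energy with zero-point energy above the separated molecules at ωB97M-V/def2-TZVP//B3LYP-D3(BJ)/def2-SVP in the gas phase. Go on to enthalpy and you have a 13.8 kcal/mol barrier in enthalpy above the separated molecules at ωB97M-V/def2-TZVP//B3LYP-D3(BJ)/def2-SVP in the gas phase.

The free energy of activation is the difference in free energy between the saddle point and the starting molecules, at a given temperature and standard state. For that quantity you find a 25.0 kcal/mol barrier in free energy (harmonic, 1 atm) above the separated molecules at ωB97M-V/def2-TZVP//B3LYP-D3(BJ)/def2-SVP in the gas phase. Swap the treatment of the low modes and you have a 25.7 kcal/mol barrier in free energy (low modes after Grimme, 1 atm) above the separated molecules at ωB97M-V/def2-TZVP//B3LYP-D3(BJ)/def2-SVP in the gas phase. Swap the standard state instead and you meet a 23.1 kcal/mol barrier in free energy (harmonic, 1 M) above the separated molecules at ωB97M-V/def2-TZVP//B3LYP-D3(BJ)/def2-SVP in the gas phase. With both swaps in place you arrive at a 23.8 kcal/mol barrier in free energy (low modes after Grimme, 1 M) above the separated molecules at ωB97M-V/def2-TZVP//B3LYP-D3(BJ)/def2-SVP in the gas phase.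

Now hold the geometries still and swap the method. On the geometries optimised at B3LYP-D3(BJ)/def2-SVP, the saddle point's and those of the minima on both sides, the barrier in electronic energy above the separated molecules in the gas phase comes to 9.5 kcal/mol at B3LYP-D3(BJ)/def2-SVP, 12.3 kcal/mol at B3LYP/6-31G(d), 9.3 kcal/mol at PBE0-D3(BJ)/def2-SVP, 11.3 kcal/mol at PBE0-D3(BJ)/def2-TZVP and 13.5 kcal/mol at ωB97M-V/def2-TZVP. What does each swap do on its own? Going from B3LYP-D3(BJ)/def2-SVP to B3LYP/6-31G(d)//B3LYP-D3(BJ)/def2-SVP, in electronic energy in the gas phase, raises the barrier, counted from the separated molecules, by 2.8 kcal/mol. In the second comparison, going from B3LYP-D3(BJ)/def2-SVP to PBE0-D3(BJ)/def2-SVP//B3LYP-D3(BJ)/def2-SVP, in electronic energy in the gas phase, moves the barrier, counted from the separated molecules, by 0.2 kcal/mol: the two values count as about the same. In the third, going from B3LYP-D3(BJ)/def2-SVP to PBE0-D3(BJ)/def2-TZVP//B3LYP-D3(BJ)/def2-SVP, in electronic energy in the gas phase, raises the barrier, counted from the separated molecules, by 1.8 kcal/mol.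

Where does the step lead? The path closes with a reaction energy that comes to -82.4 kcal/mol in electronic energy between the minima at the two ends of the path at B3LYP-D3(BJ)/def2-SVP in the gas phase. The step ends with a reaction energy that comes to -87.4 kcal/mol in electronic energy between the minima at the two ends of the path at ωB97M-V/def2-TZVP//B3LYP-D3(BJ)/def2-SVP in the gas phase. The calculation also reports a reaction energy that comes to -90.8 kcal/mol in electronic energy between the separate, relaxed molecules of the two sides at ωB97M-V/def2-TZVP//B3LYP-D3(BJ)/def2-SVP in the gas phase. The blind forecast of -66.0 kcal/mol for the reaction energy in electronic energy between the separate, relaxed molecules of the two sides at ωB97M-V/def2-TZVP//B3LYP-D3(BJ)/def2-SVP in the gas phase was 24.8 kcal/mol too high.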